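Student: When people quote "the barrier" of this step, which number do they mean?

Tutor: Let us begin with the drawing, `CC(C)(C)/[CH:7]=[CH:2]/C(=[OH+])/[CH:6]=[CH:5]/F>>CC(C)(C)[C@@H:7]1[CH+:2]C(O)=[CH:6][C@H:5]1F`. On the left stands an open-chain cation. C7 carries a tert-butyl group and C5 carries a fluorine atom, and each of these two atoms is the outer end of a carbon-carbon double bond. C2 and C6 are the inner ends of those double bonds, and both are attached to the central carbon, which bears the protonated oxygen. The formal positive charge sits on that oxygen. On the right, C7-C5 forms, so a ring closes. C7-C2 drops to a single bond, and so do C6-C5 and the carbon-oxygen bond, while the bond from C6 to the central carbon rises to a double bond. The ring in the drawn product has five members. The formal positive charge now stands on C2.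

The step drawn here, read from left to right, is a Nazarov cyclisation.

Now to your question. Every quoted barrier names a kind of energy and a zero, so one saddle point can carry several correct numbers. How high is this saddle point in the bare electronic energy? And what becomes of that number as each further term joins in?

Energies are given in electronic energy at ωB97M-V/def2-TZVP//B3LYP-D3(BJ)/def2-SVP in the gas phase, unless something else is named, and a barrier is counted from the reactant at its lowest located minimum. The bare electronic energy is our starting place, and this step has a 22.7 kcal/mol barrier in electronic energy above the reactant at its lowest located minimum at ωB97M-V/def2-TZVP//B3LYP-D3(BJ)/def2-SVP in the gas phase.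

Vibrations enter next, and the step shows a 21.8 kcal/mol barrier in electronic energy with zero-point energy above the reactant at its lowest located minimum at ωB97M-V/def2-TZVP//B3LYP-D3(BJ)/def2-SVP in the gas phase. With the thermal terms included, we reach a 21.0 kcal/mol barrier in enthalpy above the reactant at its lowest located minimum at ωB97M-V/def2-TZVP//B3LYP-D3(BJ)/def2-SVP in the gas phase.

The free energy of activation is the gap in Gibbs energy between the transition state and the reactant, and it is the quantity that enters a rate expression.

For this step, the calculation arrives at a 23.4 kcal/mol barrier in free energy (harmonic, 1 atm) above the reactant at its lowest located minimum at ωB97M-V/def2-TZVP//B3LYP-D3(BJ)/def2-SVP in the gas phase. Two choices remain open here: how to treat the low vibrational modes, and which standard state to use. Taking the low modes first, we come to a 22.9 kcal/mol barrier in free energy (low modes after Grimme, 1 atm) above the reactant at its lowest located minimum at ωB97M-V/def2-TZVP//B3LYP-D3(BJ)/def2-SVP in the gas phase. Changing the standard state then brings us to a 22.9 kcal/mol barrier in free energy (low modes after Grimme, 1 M) above the reactant at its lowest located minimum at ωB97M-V/def2-TZVP//B3LYP-D3(BJ)/def2-SVP in the gas phase. Its partner with the plain treatment of the vibrations is a 23.4 kcal/mol barrier in free energy (harmonic, 1 M) above the reactant at its lowest located minimum at ωB97M-V/def2-TZVP//B3LYP-D3(BJ)/def2-SVP in the gas phase.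

Where does the step lead once the ring has closed? The step has a reaction energy of 15.3 kcal/mol in electronic energy between the minima at the two ends of the path at B3LYP-D3(BJ)/def2-SVP in the gas phase. The step has a reaction energy of 12.3 kcal/mol in electronic energy between the minima at the two ends of the path at ωB97M-V/def2-TZVP//B3LYP-D3(BJ)/def2-SVP in the gas phase.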